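Two bonds have to be made in `COC(OC)/[C:4](C)=[S+:6]/[O-:9].C[C:5]#[C:8]Br>>COC(OC)[C@:4]1(C)[S:6][O:9][C:5](C)=[C:8]1Br`: C4-C8 forms between the carbon next to sulfur and one alkyne carbon, and O9-C5 forms between the oxygen on sulfur and the other alkyne carbon. One molecule holds a three-atom unit, C4, S6 and O9, with a double bond from carbon to sulfur, a formal positive charge on S6 and a formal negative charge on O9. C4 bears a methyl group and a dimethoxymethyl group, which is one carbon carrying a hydrogen and two methoxy groups. The other molecule is an alkyne with a triple bond between C5 and C8, a methyl group on C5 and a bromine atom on C8. In the same step C4-S6 drops to a single bond and C8-C5 becomes a double bond. The product has one new ring of five atoms, with S6 and O9 joined inside it, and C4 now carries four single bonds and is a stereocentre as drawn.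

A card (a summary in numbers, counted over reactions of one class) of this reaction's class rests on 30 reactions that we have computed ourselves; each is, as drawn, a 1,3-dipolar cycloaddition of a sulfine (a thiocarbonyl oxide) to an alkyne; these reactions all pair a thiocarbonyl S-oxide with ethyne or a disubstituted alkyne. All energies here are electronic, at ωB97M-V/def2-TZVP//B3LYP-D3(BJ)/def2-SVP in the gas phase, and a barrier is measured from the separated molecules. The card's barriers: median 21.7 kcal/mol; eight in ten from 15.3 kcal/mol to 24.7 kcal/mol. The card's test on itself: each member is left out in turn and given the median of the others; the mean absolute error is 3.0 kcal/mol, and 40% of the estimates lie within two kcal/mol. For this reaction, left out of the count, the card says 21.7 kcal/mol. The calculation on this reaction itself puts the barrier at 22.7 kcal/mol. This reaction's barrier falls inside the span of eight of ten of the card's barriers. The estimate missed by 1.0 kcal/mol, too low; that is smaller than the card's mean error of 3.0 kcal/mol. At the saddle point, C4-C8 measures 2.17 Å to 2.44 Å in eight of ten of the card's reactions, 2.29 Å by the card's estimate and 2.28 Å in the calculation; O9-C5 measures 1.89 Å to 2.25 Å in eight of ten of the card's reactions, 2.15 Å by the card's estimate and 2.19 Å in the calculation.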